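Bonds to make and break, read off the labels of `Brc1ccc[c:4]([N:2]=[N+:7]=[N-:3])[n:6]1>>Brc1ccc[c:4]2[n:2][n:7][n:3][n:6]12`: N6-N3 is the one new bond, and no bond between labelled atoms is lost as drawn. The step drawn here, read from left to right, is an azide-tetrazole ring closure.

Left side: a pyridine ring with an azido group on C4, and bromine on the other ring carbon next to the ring nitrogen N6. The azido group is an open chain of three nitrogens. N2 is bonded to C4, N7 is the middle atom with a formal plus charge, and N3 is the end atom with a formal minus charge. N6 has two neighbours here, C4 and the carbon bearing bromine.

Right side: a neutral fused bicycle with no formal charges. The six-membered ring is still there, and a tetrazole ring of one carbon and four nitrogens, C4, N2, N7, N3 and N6, shares C4 and N6 with it. N6 now has three neighbours, N3 being the new one, and the carbon bearing bromine is bonded directly to this ring-fusion nitrogen. C4-N2, a single link from ring to chain on the left, is a ring bond on the right and gains double-bond character. N7-N3 is the tip of the chain on the left and a ring edge on the right.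

The two levels differ in how the energy is computed, not in the structures: the geometries are those of B3LYP-D3(BJ)/def2-SVP; each reaction energy is taken between the reactant and the product, each at its lowest located minimum; electronic energies in the gas phase are used throughout. The reaction energy of this step is 2.9 kcal/mol at M06-2X/def2-TZVP, 0.7 kcal/mol at ωB97M-V/def2-TZVP, a shift of -2.2 kcal/mol. Over 401 counted steps of this class, the same change of level shifts the reaction energy by -2.4 kcal/mol in the median, by -2.9 kcal/mol to -2.2 kcal/mol in eight of ten; this step, one of those counted, lies at the upper end of that span. Given a further step of the class, the reaction energy at ωB97M-V/def2-TZVP is estimated as the one at M06-2X/def2-TZVP less 2.4 kcal/mol, give or take 0.5 kcal/mol, that span's farthest reach from its median; the margin is on the shift between the two levels alone, not on how accurate either level is. On this step: 2.9 kcal/mol less 2.4 kcal/mol gives 0.5 kcal/mol; at ωB97M-V/def2-TZVP the calculation gives 0.7 kcal/mol, 0.2 kcal/mol away, inside the margin.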